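`C=C[N:6]=[N+:8]=[N-:4].CCC/[CH:9]=[CH:1]\C`

Student: What happens to the barrier of this azide cycloaddition when the propyl group on C9 of the alkene is replaced by a propanoyl group?

Tutor: Start with what the drawing shows. The propyl member is `C=C[N:6]=[N+:8]=[N-:4].CCC/[CH:9]=[CH:1]\C>>C=C[N:6]1[N:8]=[N:4][C@@H:9](CCC)[C@H:1]1C`, and the propanoyl member is `C=C[N:6]=[N+:8]=[N-:4].CCC(=O)/[CH:9]=[CH:1]\C>>C=C[N:6]1[N:8]=[N:4][C@H:9](C(=O)CC)[C@@H:1]1C`. In both, N6 carries a vinyl group, C1 carries a methyl group, and C9 carries the group that differs. Two new bonds form, N6-C1 and N4-C9. The product has a ring of five atoms. The change therefore sits directly on an atom that gains a bond: in the propanoyl member, a carbonyl carbon is attached to C9.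

From the structures one would expect the propyl member to react slowly, with the filled and empty orbitals of the alkene both far from those of the azide. The forecaster reasoned that the carbonyl would lower the empty orbital of the alkene and strengthen its interaction with the filled azide orbital. The forecaster mistook N4 for the nucleophilic end, which in an azide is the substituted nitrogen, here N6, and so argued that the polarization would work partly against this path, since N4 would bond to the carbon next to the carbonyl. The forecaster concluded that the propanoyl member would have the lower barrier, and it guessed a size for the gap.

Unless something else is named, an energy here is an electronic energy at ωB97M-V/def2-TZVP on geometries from B3LYP-D3(BJ)/def2-SVP in the gas phase and a barrier is counted from the separated molecules. On the direction of the effect, the blind forecast that the propanoyl member would have the lower barrier holds: the barrier in electronic energy above the separated molecules at ωB97M-V/def2-TZVP//B3LYP-D3(BJ)/def2-SVP in the gas phase for the propanoyl member, 17.0 kcal/mol, is lower than that for the propyl member, 20.2 kcal/mol. The blind forecast of 3.0 kcal/mol for the gap by which the propanoyl member would lie below the other, both barriers taken in electronic energy above the separated molecules at ωB97M-V/def2-TZVP//B3LYP-D3(BJ)/def2-SVP in the gas phase, came out 0.2 kcal/mol too small, which counts as a hit. In the calculation, the barrier in electronic energy above the separated molecules at ωB97M-V/def2-TZVP//B3LYP-D3(BJ)/def2-SVP in the gas phase of the propyl member lies 3.2 kcal/mol above that of the propanoyl member.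

Now look at the two transition states. The group stands on C9. The bond to ask about next is N4-C9. N4-C9 at the transition state of the propyl member, 2.11 Å, is shorter than that bond at the transition state of the propanoyl member, 2.20 Å. The bond orders are of Wiberg's kind, in the IAO basis, at B3LYP-D3(BJ)/def2-SVP. With that in hand, the share of its change in bond order that N4-C9 has made at the transition state of the propanoyl member, 34%, and that at the transition state of the propyl member, 38%, are about the same.

Then comes the bond at the other alkene carbon, N6-C1. N6-C1 at the transition state of the propyl member, 2.21 Å, is longer than that bond at the transition state of the propanoyl member, 2.10 Å, and the share of its change in bond order that N6-C1 has made at the transition state of the propyl member, 30%, is smaller than that at the transition state of the propanoyl member, 37%.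

Now compare the two bonds within each structure. N6-C1 at the transition state of the propyl member, 2.21 Å, is longer than N4-C9, 2.11 Å, while N6-C1 at the transition state of the propanoyl member, 2.10 Å, is shorter than N4-C9, 2.20 Å. In terms of bond order, at the transition state of the propanoyl member, N6-C1 and N4-C9 are about equally far along. As for the position along the path, the transition state is early in both members.

At the far end of the step, with the ring closed, the reaction energy in electronic energy between the separate, relaxed molecules of the two sides at ωB97M-V/def2-TZVP//B3LYP-D3(BJ)/def2-SVP in the gas phase for the propyl member, -34.1 kcal/mol, is lower than that for the propanoyl member, -31.4 kcal/mol. For comparison, the barrier in electronic energy above the separated molecules at B3LYP-D3(BJ)/def2-SVP in the gas phase for the propanoyl member, 11.0 kcal/mol, is lower than that for the propyl member, 13.6 kcal/mol.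

Does the N6-C1 distance at the transition state go along with the barrier here?

In this pair the lower barrier in electronic energy above the separated molecules at ωB97M-V/def2-TZVP//B3LYP-D3(BJ)/def2-SVP in the gas phase goes with the shorter N6-C1 distance at the transition state.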